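`C[C:9]1(C)[CH2:3][N:1](c2c(F)c(F)c(F)c(F)c2F)[C:4]1=O`

Student: How does this four-membered ring come apart, and which bond goes first?

Tutor: Two bonds have to break, C9-C4 and C3-N1, in the step as drawn: `C[C:9]1(C)[CH2:3][N:1](c2c(F)c(F)c(F)c(F)c2F)[C:4]1=O>>C[C:9](C)=[CH2:3].O=[C:4]=[N:1]c1c(F)c(F)c(F)c(F)c1F`. The step drawn here, read from left to right, is a [2+2] cycloreversion of a beta-lactam to an alkene and an isocyanate. Look at the reactant before any numbers come in. It holds a four-membered ring. Going round it, C9 is bonded to C3, C3 to N1, N1 to C4, and C4 back to C9, so the two breaking bonds lie on opposite sides of the ring. The other two ring bonds remain, and each ends up double: C9-C3 rises to a double bond, and N1-C4 rises to a double bond. C9 carries two methyl groups, C3 is a methylene carbon, N1 bears the pentafluorophenyl ring, and C4 is the carbonyl carbon.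

So three things are open. Do both bonds go in a single stage, or does an intermediate lie between them? How far has each one got at the transition state? And does N1 take up charge along the way?

Start with the lengths. The reactant has C9-C4 measuring 1.55 Å at the reactant end of the path and C3-N1 measuring 1.47 Å. The optimised saddle point has C9-C4 at 1.79 Å and C3-N1 at 2.32 Å at the transition state. Along the path the bonds change in one stage.

To put a figure on progress, we need a definition: by bond order is meant the Wiberg bond order in the IAO basis, by charge the IAO charge, at B3LYP-D3(BJ)/def2-SVP. The bond order of C3-N1 at the transition state, 0.20, is smaller than that of C9-C4, 0.54. The remaining ring bonds show a bond order of 1.30 for C9-C3 at the transition state and a bond order of 1.40 for N1-C4. C9-C4 has covered 40% of the way to its product bond order, and C3-N1 has covered 79% of the way to its product bond order. That settles your question on sequence: along the path C3-N1 changes before C9-C4. On average the two breaking bonds stand at 60% of their change in bond order at the transition state, and this is a central transition state.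

Now the charge on the nitrogen. The calculation has -0.19 e on N1 at the reactant end of the path, then -0.40 e on N1 at the transition state.

How high is the pass, and where does the step end? The level is ωB97M-V/def2-TZVP//B3LYP-D3(BJ)/def2-SVP in the gas phase, the energies are given in electronic energy and a barrier is counted from the minimum at the reactant end of the path, unless something else is named. The climb comes out as a 54.8 kcal/mol barrier in electronic energy above the minimum at the reactant end of the path at ωB97M-V/def2-TZVP//B3LYP-D3(BJ)/def2-SVP in the gas phase. The far end of the path lies at a 10.1 kcal/mol reaction energy in electronic energy between the minima at the two ends of the path at ωB97M-V/def2-TZVP//B3LYP-D3(BJ)/def2-SVP in the gas phase.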